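`[H]/N=[C:6](\[O:8]C)[C:9](C)(C)/[C:3](C)=N\[H]`

C3-O8 has to form, while C9-C3 and C6-O8 have to break, in the reaction `[H]/N=[C:6](\[O:8]C)[C:9](C)(C)/[C:3](C)=N\[H]>>C[C:9](C)=[C:6]=N.[H]/N=[C:3](/C)[O:8]C`. This step is classed by the bonds that change in it: a carbon-oxygen bond forms, a carbon-carbon bond breaks, a carbon-oxygen bond breaks and a carbon-carbon single bond becomes a double bond; the other members are steps that start from one molecule, taken from two public data sets and computed anew, that share this pattern. The sorting looks at the changing bonds and at which of them share an atom, at nothing beyond in the molecule; the members hold up to 10 non-hydrogen atoms.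

The starting material, `[H]/N=[C:3](/C)[C:9](C)(C)/[C:6](=N/[H])[O:8]C`, is one open-chain molecule built round C9, a quaternary carbon. C9 carries two methyl groups, and its other two bonds run to C3 and C6. C3 bears a methyl group and a double bond to a nitrogen that has one hydrogen on it. C6 bears a double bond to a second nitrogen of the same kind, and it also holds O8, the oxygen of a methoxy group. I read the molecule as a ketimine and a methyl imidate sharing one carbon. C3 and C6 stand two bonds apart through C9, and O8 hangs on C6. The methoxy group passes from C6 to C3, and C9 parts from C3, so the one molecule comes apart into two. At the transition state the reacting atoms C3, O8, C6 and C9 form a ring of four atoms. One product, `C[C:9](C)=[C:6]=N`, is a ketenimine: C9-C6 rises to a double bond, and C6 now bears two double bonds, one to C9 and one to its nitrogen. The other product, `[H]/N=[C:3](/C)[O:8]C`, is a small methyl imidate: C3-O8 is the new bond, and C3 now bears the methoxy group where it held C9.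

The geometries come from B3LYP-D3(BJ)/def2-SVP; the barriers, electronic energies in the gas phase, count from the minimum at the reactant end of the path. From M06-2X/def2-TZVP to ωB97M-V/def2-TZVP this step's barrier goes from 79.9 kcal/mol to 79.0 kcal/mol: by -0.9 kcal/mol. The class's own record, 343 steps computed alike: a median move of -2.2 kcal/mol, eight of ten from -3.1 kcal/mol to -0.5 kcal/mol: this step lies inside that span. The barrier at ωB97M-V/def2-TZVP of a next step computed alike is estimated by its barrier at M06-2X/def2-TZVP with the class's median added, give or take 1.7 kcal/mol: it held in eight of ten or more of these steps. With nothing added this step's barriers at M06-2X/def2-TZVP and at ωB97M-V/def2-TZVP lie 0.9 kcal/mol apart; adding the median gives 77.7 kcal/mol and leaves 1.3 kcal/mol: within the allowance; on this step the median added makes the miss larger, not smaller. The 343 steps counted include this step.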